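Take nothing on trust, and begin at the reactant end of the path, before any bond has started to change. The reaction as drawn is `C[C:7]#[C:6][C:9](C)(C)[O:5][S:8]C>>C[C:7](=[C:6]=[C:9](C)C)[S@:8](C)=[O:5]`. The step drawn here, read from left to right, is a [2,3]-sigmatropic rearrangement of a propargylic sulfenate to an allenyl sulfoxide.

Now read the left side atom by atom. C7 carries a methyl group and is triply bonded to C6. C6 is joined to C9, and C9 holds two methyl groups and O5. O5 is joined to S8, and S8 carries a methyl group of its own. C7 and S8 share no bond here: the chain between them runs through C6, C9 and O5.

Then the right side, checked the same way. S8 now sits on C7, O5 stands on S8 by a double bond, and C6 lies between two double bonds, one to C7 and one to C9. C9 keeps its two methyl groups and has parted from O5.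

So the drawing demands this much: C7-S8 forms and C9-O5 breaks. C6-C9 rises to a double bond, O5-S8 rises to a double bond, and C7-C6, triple on the left, is double on the right. At the transition state the reacting atoms form a ring of five atoms.

Numbers need their terms. Here the level is B3LYP-D3(BJ)/def2-SVP in the gas phase, energies are told in electronic energy and a barrier is measured from the minimum at the reactant end of the path, save where something else is named. The charges are IAO charges and the bond orders are of Wiberg's kind, in the IAO basis.

What do the two drawn bonds, C7-S8 and C9-O5, measure on the way up? 26% of the way along the stretch of the path in which the bonds change, the electronic energy at B3LYP-D3(BJ)/def2-SVP in the gas phase lies 16.8 kcal/mol above the minimum at the reactant end of the path; C7-S8 measures 2.57 Å (bond order 0.16), C9-O5 measures 1.75 Å (0.62).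

Where does the transition state lie? 44% of the stretch of the path in which the bonds change lies before the transition state. And how far have C7-S8 and C9-O5 gone in bond order there? At the transition state the two forming and breaking bonds stand, on average, at 52% of their change in bond order; under 40% counts as early and over 60% as late, so it is central; the per cent of the stretch measures something else, the place on the way. How high is that pass? The climb comes out as a barrier that comes to 19.7 kcal/mol above the minimum at the reactant end of the path, in electronic energy at B3LYP-D3(BJ)/def2-SVP in the gas phase. Beside it stands a barrier that comes to 22.4 kcal/mol above the minimum at the reactant end of the path, in electronic energy at ωB97M-V/def2-TZVP//B3LYP-D3(BJ)/def2-SVP in the gas phase. The path has a single stage.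

Where do C7-S8 and C9-O5 stand at the close of the stretch in which the bonds change? 100% of the way along the stretch of the path in which the bonds change, the electronic energy at B3LYP-D3(BJ)/def2-SVP in the gas phase lies 10.9 kcal/mol above the minimum at the reactant end of the path; C7-S8 measures 1.91 Å (bond order 0.74), C9-O5 measures 2.66 Å (0.05). The point at 100% of that stretch is not the path's end: its energy stands 2.4 kcal/mol above the minimum at the product end of the path. The calculation finds a reaction energy of 8.5 kcal/mol between the minima at the two ends of the path, in electronic energy at B3LYP-D3(BJ)/def2-SVP in the gas phase. The def2-SVP basis is too small for the bonds of oxidised sulfur. This step's reaction energy is better taken from ωB97M-V/def2-TZVP, which on the same geometries gives +0.4 kcal/mol.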